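Trust the drawing and nothing else. The cation `[CH2:5]=[CH:4]C(=[OH+])/[C:1](F)=[CH:8]/C(F)(F)F` has a central carbon that bears an oxygen with one hydrogen and the formal positive charge. On one side of that carbon stands C4, which has one hydrogen and is double-bonded to the methylene end C5. On the other side stands C1, which carries a fluorine atom and is double-bonded to C8. C8 carries one hydrogen and the trifluoromethyl group. The two outer carbons of this chain are C5 and C8.

The whole change as drawn is `[OH+]=C([CH:4]=[CH2:5])/[C:1](F)=[CH:8]/C(F)(F)F>>OC1=[C:1](F)[C@H:8](C(F)(F)F)[CH2:5][CH+:4]1`.

Now read across the arrow. C5-C8 forms, and the open chain becomes a ring. The drawn product holds a five-membered ring. Its members are C1, C8, C5, C4 and the carbon that bears the hydroxyl group. C1-C8 drops to a single bond. C5-C4 drops to a single bond. The carbon-oxygen bond drops to a single bond, and the bond from C1 to the carbon that bears the hydroxyl group rises to a double bond. The fluorine atom stays on C1, the trifluoromethyl group stays on C8, and C8 is a stereocentre in the drawn product. The formal positive charge stands on oxygen on the left of the arrow and on C4 on the right.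

As drawn, from left to right, this step is a Nazarov cyclisation.

The path runs in one stage.

A sceptic asks for the terms before accepting any figure. The level is B3LYP-D3(BJ)/def2-SVP in the gas phase and the energies are given in electronic energy, unless something else is named; a barrier is counted from the minimum at the reactant end of the path. The bond orders are of Wiberg's kind, in the IAO basis.

C5 and C8 have no bond between them in the drawn reactant. How long is C5-C8 at the opening of the stretch in which the bonds change, and what energy does that point carry? 4% into the stretch of the path in which the bonds change, the electronic energy at B3LYP-D3(BJ)/def2-SVP in the gas phase stands at 8.7 kcal/mol above the minimum at the reactant end of the path; C5-C8 is 2.70 Å long (bond order 0.09).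

Where does the transition state lie? The transition state lies at 48% of the stretch of the path in which the bonds change.

How high does that saddle point stand? The calculation gives a 16.1 kcal/mol barrier in electronic energy above the minimum at the reactant end of the path at B3LYP-D3(BJ)/def2-SVP in the gas phase, beside a 16.5 kcal/mol barrier in electronic energy above the minimum at the reactant end of the path at ωB97M-V/def2-TZVP//B3LYP-D3(BJ)/def2-SVP in the gas phase.

Judged by the bonds themselves, where does the transition state stand? Judged by how far the bond change has come at the transition state, 36% (under 40% early, over 60% late), the transition state is early; the per cent of the stretch says where it lies on the way, which is another measure.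

Back to C5-C8, the one bond that the drawing demands: what length and what bond order does it have at the next point? 49% into the stretch of the path in which the bonds change, the electronic energy at B3LYP-D3(BJ)/def2-SVP in the gas phase stands at 16.1 kcal/mol above the minimum at the reactant end of the path; C5-C8 is 2.20 Å long (bond order 0.40). At 49% of that stretch the path is not yet at its end: the energy there lies 30.2 kcal/mol above the minimum at the product end of the path. The calculation finds a reaction energy of -14.1 kcal/mol in electronic energy between the minima at the two ends of the path at B3LYP-D3(BJ)/def2-SVP in the gas phase.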